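The bonds to be made and broken are named by the atom labels of the drawn reaction, `CC(=O)/[CH:7]=[N+:3](/C)[O-:9].O=C(C(F)(F)F)[CH:2]=[CH2:6]>>CC(=O)[C@@H:7]1[N:3](C)[O:9][CH2:6][C@H:2]1C(=O)C(F)(F)F`. As drawn, from left to right, this step is a 1,3-dipolar cycloaddition of a nitrone to an alkene. Two bonds form, C7-C2 and O9-C6. No bond breaks outright: C7-N3 drops to a single bond, and C2-C6 drops to a single bond. The nitrone is `CC(=O)/[CH:7]=[N+:3](/C)[O-:9]`. Its carbon terminus, C7, carries one hydrogen and an acetyl group; the central atom, N3, carries a methyl group and the formal positive charge; the terminal oxygen, O9, carries the formal negative charge. The alkene is `O=C(C(F)(F)F)[CH:2]=[CH2:6]`. Here C6 is an unsubstituted methylene end, and C2 carries one hydrogen and a carbonyl group that in turn bears a trifluoromethyl group. As drawn, the pairing joins C7, the carbon with the acetyl group, to C2, the carbon with the ketone, while O9 goes to the methylene end C6. The nitrone brings three atoms to the new ring, C7, N3 and O9, and the alkene brings two, C2 and C6. Neither carbonyl group takes part in the bond changes as drawn. The transition state of this step is endo, and its reacting atoms form a ring of five atoms. What is new in the product, `CC(=O)[C@@H:7]1[N:3](C)[O:9][CH2:6][C@H:2]1C(=O)C(F)(F)F`, is a five-membered ring that runs C7, N3, O9, C6, C2 and carries no formal charge. The acetyl group on C7 and the trifluoromethyl ketone on C2 stand on neighbouring ring carbons, both drawn as defined stereocentres. The geometries come from B3LYP-D3(BJ)/def2-SVP; the barriers, electronic energies in the gas phase, count from the complex of the two partners. The two molecules first bind to a complex that lies 7.0 kcal/mol below them at M06-2X/def2-TZVP; from the separated molecules the saddle point stands at 3.3 kcal/mol: the barriers here count from the complex, where the climb starts. At M06-2X/def2-TZVP this step's barrier is 10.3 kcal/mol, at ωB97M-V/def2-TZVP 10.5 kcal/mol: a move by +0.2 kcal/mol. In its class, 386 steps computed alike, the same change comes to -0.7 kcal/mol in the median and to between -1.1 kcal/mol and -0.1 kcal/mol in eight of ten: this step lies over the upper end of that span. What to allow for on a next step of this class computed alike: 0.6 kcal/mol around the barrier at M06-2X/def2-TZVP with the class's median added, as in eight of ten or more of these steps. On this step itself 10.3 kcal/mol with the median added gives 9.6 kcal/mol, 0.9 kcal/mol from the 10.5 kcal/mol at ωB97M-V/def2-TZVP: outside that allowance; taken as it is, the barrier at M06-2X/def2-TZVP misses that at ωB97M-V/def2-TZVP by 0.2 kcal/mol; this step is one of the 386 steps counted.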